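`O=[C:3]1[O:6][CH:9](O)[C:7]1=O`

What has to be made and broken at C3-C7, C9-O6, C9-C7 and C3-O6 in `O=[C:3]1[O:6][CH:9](O)[C:7]1=O>>O=[C:7]=[CH:9]O.O=[C:3]=[O:6]`? The bonds that change in this step: a carbon-carbon bond breaks, a carbon-oxygen bond breaks, a carbon-carbon single bond becomes a double bond and a carbon-oxygen single bond becomes a double bond; the members of its class, steps that start from one molecule, drawn from two public data sets and recomputed here, share this pattern. Of a structure only the changing bonds, and which of them have an atom in common, decide on membership; 9 non-hydrogen atoms is the largest member's size.

What is the starting molecule? It is a single ring of four atoms, three carbons and one oxygen, with C3, O6, C9 and C7 joined round it. C3 is the ester carbon of the ring: it bears a carbonyl oxygen and is joined to O6 and C7. C7 is a ketone carbon and bears its own carbonyl oxygen. C9 is the one ring carbon with a hydrogen, and it also bears a hydroxyl group.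

Which ring bonds are lost? C3-C7 breaks, and this parts the two carbonyl carbons. C9-O6 breaks, and this parts the ring oxygen from the carbon with the hydroxyl group. These two bonds share no atom, so the ring opens into two fragments, one with C3 and O6, the other with C7 and C9.

What becomes of the other two ring bonds? C9-C7 rises to a double bond. C3-O6 rises to a double bond.

What comes out? Carbon dioxide, in which C3 bears two doubly bonded oxygens, and hydroxyketene, in which C7 stands as the ketene carbon between its oxygen and C9, and C9 bears the hydrogen and the hydroxyl group.

In this class one molecule passes through the saddle point; its barriers here are measured from the minimum at the reactant end of the path, at B3LYP-D3(BJ)/def2-SVP, on that level's own geometries and harmonic frequencies, the gas ideal at 1 atm, 298.15 K. The Gibbs free energy of activation is the electronic barrier plus the changes in zero-point energy and thermal enthalpy, plus the entropy term, which is minus the temperature times the change in entropy. In electronic energy the barrier is 41.7 kcal/mol, in free energy 37.6 kcal/mol: this step's correction comes to -4.1 kcal/mol. -1.8 kcal/mol is the entropy term by itself: translation and nearly all rotation of the single molecule carry through to the saddle point unchanged. 90 of this class's steps give a median correction of -3.5 kcal/mol; their middle four fifths span -4.6 kcal/mol to -2.7 kcal/mol; the step told here lies inside that range. On a further step of the class take 3.5 kcal/mol off the electronic barrier and keep a margin of 1.1 kcal/mol: that held in at least four of five counted steps. For this step the median correction gives 38.2 kcal/mol, the computed barrier 37.6 kcal/mol: a gap of 0.6 kcal/mol, inside the margin.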